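The question is how the two paths by which `C=[N+]([CH2-])C` and `C=CC` join into a five-membered ring compare, from their transition states to their barriers.

The dipole, written with its labels as `C[N+:8](=[CH2:3])[CH2-:2]`, has a nitrogen, N8, as its middle atom. N8 carries a methyl group and a formal positive charge, and it is bonded to two methylene ends: C3, drawn with a double bond to N8, and C2, drawn with a single bond to N8 and a formal negative charge. Neither end carries a substituent. The alkene `C[CH:1]=[CH2:7]` has two different ends: C1 carries a methyl group, while C7 is a plain methylene end.

The drawn reaction fixes which atoms meet: `C[N+:8](=[CH2:3])[CH2-:2].C[CH:1]=[CH2:7]>>C[N:8]1[CH2:3][CH2:7][C@H:1](C)[CH2:2]1`. C3 is joined to C7 and C2 is joined to C1, so two new bonds form and a ring closes through N8. C3-N8 drops to a single bond, and C7-C1 drops to a single bond. The dipole brings three ring atoms, C2, N8 and C3, and the alkene brings two, C1 and C7. The methyl group of the alkene ends up on C1, the ring carbon between C7 and C2, and no bond to the methyl group on N8 changes.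

Both paths make these same bonds, and at either transition state the reacting atoms form a ring of five atoms. The paths go by different names: with the methyl group of the alkene as the reference group, path 1 is endo and path 2 is exo. Path 1 ends in `C[C@H:1]1[CH2:7][CH2:3][N:8](C)[CH2:2]1` and path 2 in `C[C@@H:1]1[CH2:7][CH2:3][N:8](C)[CH2:2]1`, two products drawn with opposite configurations at C1. These are mirror images, and the hand drawn is arbitrary: each path gives both enantiomers.

The forecaster reasoned that the methyl group of the alkene could act only through contact with the ylide. It thought that this contact would cost something on path 1 and nothing on path 2. The forecaster expected that path 2 would have the lower barrier.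

The setting, unless another is named: electronic energy, ωB97M-V/def2-TZVP//B3LYP-D3(BJ)/def2-SVP, the gas phase, with a barrier measured from the separated molecules. On the barriers, the blind forecast that path 2 would have the lower barrier does not hold: the barrier in electronic energy above the separated molecules at ωB97M-V/def2-TZVP//B3LYP-D3(BJ)/def2-SVP in the gas phase on path 2, 0.1 kcal/mol, and that on path 1, 1.0 kcal/mol, are about the same.

Each path can now be followed to its transition state, where the two new bonds are still open. The progress of these bonds needs a scale: bond orders are Wiberg bond orders in the IAO basis, at B3LYP-D3(BJ)/def2-SVP. On path 1, the optimised structure has lengths of 2.50 Å for C3-C7 and 2.47 Å for C2-C1 at the transition state of path 1. C2-C1 and C3-C7 are about equally far along at the transition state of path 1. Path 2 shows lengths of 2.50 Å for C3-C7 and 2.52 Å for C2-C1 at the transition state of path 2, and at the transition state of path 2, C3-C7 and C2-C1 are about equally far along.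

Back to the two barriers: the barrier in electronic energy above the separated molecules at ωB97M-V/def2-TZVP//B3LYP-D3(BJ)/def2-SVP in the gas phase of path 1 and that of path 2 lie 0.9 kcal/mol apart, which counts as about the same. Path 2 and path 1 lie too close to name a winner.

Where do the two saddle points part? At the bond to the methyl-bearing carbon, C2-C1 at the transition state of path 2, 2.52 Å, is longer than that bond at the transition state of path 1, 2.47 Å. Beyond this bond, the two paths are about the same in the C3-C7 distance, the mean share of their change in bond order that the two forming bonds have made and the synchronicity, all at the transition state. As for the place of the saddle points on the path, the transition state is early in both paths.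

At the product end, the reaction energy in electronic energy between the separate, relaxed molecules of the two sides at ωB97M-V/def2-TZVP//B3LYP-D3(BJ)/def2-SVP in the gas phase on path 2, -73.4 kcal/mol, and that on path 1, -73.4 kcal/mol, are about the same. Last, the barrier in electronic energy above the separated molecules at B3LYP-D3(BJ)/def2-SVP in the gas phase on path 2, -2.7 kcal/mol, and that on path 1, -2.1 kcal/mol, are about the same.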